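`O=[C:5]=[CH:1]Cl.C[CH:4]=[O:6]>>C[C@@H:4]1[C@H:1](Cl)[C:5](=O)[O:6]1`

`O=[C:5]=[CH:1]Cl.CC(C)(C)[CH:4]=[O:6]>>CC(C)(C)[C@@H:4]1[C@H:1](Cl)[C:5](=O)[O:6]1`

The pair shown is made of two reactions of a single class: from left to right as drawn, a [2+2] cycloaddition of a ketene with a carbonyl compound to a beta-lactone each time.

One change between the two drawings: the group on C4 is methyl in the methyl member and tert-butyl in the tert-butyl member. Left-hand side, both members: two molecules. One is the ketene, with chlorine and hydrogen on C1 and the terminal oxygen on C5. The other is an aldehyde, its carbonyl bond running between C4 and O6. The aldehyde carries the varied group, so the ketene is the identical molecule in both members. Right-hand side: one molecule, the beta-lactone, a four-membered ring. The ring runs C1, C4, O6, C5 and closes back on C1. New on the right: C1-C4 forms and C5-O6 forms, so the two left-hand molecules are joined at two places. C1-C5 drops to a single bond, and C4-O6 drops to a single bond. No pair of atoms bonded on the left comes apart on the right. Now the group's position. It is attached to C4 itself on both sides: the carbonyl carbon on the left, a ring carbon on the right. So it sits on an atom whose bonds change, and it connects to C1 and O6 through C4.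

Both reaction energies are defined alike: the difference between the separate, relaxed molecules of the two sides, with the left-hand side subtracted; reaction energies are ranked with their signs, the more negative being the lower, and not ranked at 1.0 kcal/mol or less apart; the four numbers rest on the structures optimised at B3LYP-D3(BJ)/def2-SVP; the reaction energies compared are electronic ones, for the gas phase.

The methyl member has a reaction energy of -37.0 kcal/mol at M06-2X/def2-TZVP, the tert-butyl member one of -34.6 kcal/mol, so that the methyl member lies 2.4 kcal/mol lower.

At ωB97M-V/def2-TZVP the methyl member shows a reaction energy of -38.1 kcal/mol, the tert-butyl member one of -36.2 kcal/mol: the methyl member is lower in reaction energy by 1.9 kcal/mol.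

On paper, the tert-butyl member's reaction forwards and the methyl member's backwards add up to an exchange, whose energy is the tert-butyl member's reaction energy less the methyl member's.

Putting ωB97M-V/def2-TZVP in place of M06-2X/def2-TZVP shifts the methyl member's reaction energy by -1.1 kcal/mol and the tert-butyl member's by -1.6 kcal/mol: the difference goes from +2.4 kcal/mol to +1.9 kcal/mol, a change of 0.5 kcal/mol.

From 357 reactions of this class 461 pairs were formed and counted: the median shift of a reaction energy is 1.6 kcal/mol in size, the median change of a difference 0.3 kcal/mol; eight in ten differences change by 0.5 kcal/mol or less; a lower member can be named at M06-2X/def2-TZVP in 388 pairs: at ωB97M-V/def2-TZVP the same member is lower in 384, the other in none, and the call is too close in 4; this pair is part of that count.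

In the case of one more pair from this class, no correction is applied: the difference at M06-2X/def2-TZVP is taken over at ωB97M-V/def2-TZVP, and eight times out of ten that misses by 0.5 kcal/mol or less; the lower member stays the lower in 384 of 388 pairs that can be ranked; one reaction energy alone shifts by 1.6 kcal/mol in the median, at least double the 0.3 kcal/mol of a difference; agreement between the two settings is counted; the accuracy of either level is a separate matter.

Carried over unchanged, this pair's difference would be off by 0.5 kcal/mol, within the 0.5 kcal/mol allowed; at M06-2X/def2-TZVP as at ωB97M-V/def2-TZVP, the lower reaction energy belongs to the methyl member.

How often such an estimate holds was counted on some computed cases of the class; for further cases it may hold less often.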